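The bonds that have to be made and broken are read from the labelled atoms of `C[N-:8][N+:5]#[C:9]C(F)(F)F.CO[CH:7]=[CH2:3]>>CO[C@@H:7]1[N:8](C)[N:5]=[C:9](C(F)(F)F)[CH2:3]1`. As drawn, from left to right, this step is a 1,3-dipolar cycloaddition of a nitrile imine to an alkene. Two bonds form, C9-C3 and N8-C7, and each joins an atom of one reactant to an atom of the other. Of the bonds already present, none breaks outright as drawn: C9-N5 drops from a triple to a double bond, and C3-C7 drops from a double to a single bond. The nitrile imine `C[N-:8][N+:5]#[C:9]C(F)(F)F` supplies the three-atom chain N8, N5, C9. Its end atom N8 bears a methyl group and the formal negative charge, and the middle atom N5 carries the formal positive charge and has just two neighbours, N8 and C9. The other end atom, C9, bears the trifluoromethyl group and no hydrogen. The alkene partner is methyl vinyl ether, `[CH2:3]=[CH:7]OC`, which supplies the two carbons C7 and C3. C7 bears the methoxy group and one hydrogen, while C3 is a methylene end with two hydrogens. The labels pair the ends in one specific way: C9, with its trifluoromethyl group, meets the methylene end C3, and N8, with its methyl group, meets C7, with its methoxy group. At the saddle point the reacting atoms N8, N5, C9, C3 and C7 form a ring of five atoms. The product `CO[C@H:7]1[CH2:3][C:9](C(F)(F)F)=[N:5][N:8]1C` is a neutral five-membered ring with the formal charges gone; C7 is now a stereocentre bearing the methoxy group, one hydrogen, N8 and C3, and C3 is a ring methylene between C7 and C9.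
The geometries come from B3LYP-D3(BJ)/def2-SVP; the barriers, electronic energies in the gas phase, count from the complex of the two partners. From the separated molecules this step's barrier at M06-2X/def2-TZVP reads 7.0 kcal/mol; they first bind to a complex 3.5 kcal/mol below them, and from that complex the barriers here are counted. At M06-2X/def2-TZVP this step's barrier is 10.5 kcal/mol, at ωB97M-V/def2-TZVP 9.6 kcal/mol: a move by -0.9 kcal/mol. That move has a median of -1.0 kcal/mol in its class (285 steps computed alike) and runs from -1.4 kcal/mol to -0.5 kcal/mol in eight of ten: this step lies inside that span. For a next step of this class computed alike: add the class's median to the barrier at M06-2X/def2-TZVP and allow for 0.5 kcal/mol: in eight of ten or more of these steps the sum lay that near the barrier at ωB97M-V/def2-TZVP. For this step too the sum came within the allowance: 9.5 kcal/mol, 0.1 kcal/mol from its barrier at ωB97M-V/def2-TZVP; taken as it is, the barrier at M06-2X/def2-TZVP misses that at ωB97M-V/def2-TZVP by 0.9 kcal/mol; this step is itself among the 285 steps counted.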